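`C=[C:9]=[C:7](C)[N:3](N)[CH3:2]`

In step 1 C2-C9 forms and C2-N3 breaks. For someone who makes molecules, that reads as a methyl group changing its seat from nitrogen to carbon, and the drawings show what is left behind. The reactant is `C=C=C(C)N(C)N`, with labels `C[C:7]([N:3](N)[CH3:2])=[C:9]=[CH2:5]`. It is an allene. C9 is the middle carbon of the allene, doubly bonded to C7 on one side and to the methylene carbon C5 on the other. C7 carries a methyl group and the nitrogen N3. N3 in turn carries an amino group and the methyl carbon C2. C2 and C9 have no bond between them in this drawing; N3 and C7 stand between them.

The product of this step is `[CH2:5]=[C:9]([CH3:2])/[C:7](C)=[N:3]/N`. Here the methyl carbon C2 is bonded to C9, and N3 has nothing on it but C7 and its amino group. Between the two drawings C7-C9 drops to a single bond and C7-N3 rises to a double bond. What was an allene bearing a hydrazine nitrogen is now a hydrazone with an alkene next to it. Nothing is added and nothing is taken away: the two structures are isomers.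

At the saddle point the reacting atoms C2, N3, C7 and C9 form a ring of four atoms. How far is the methyl carbon from the nitrogen that holds it in the reactant, and how far from the carbon that holds it in the product? The optimised structure has lengths of 2.09 Å for C2-N3 and 2.30 Å for C2-C9 at the saddle point of step 1. To put bonding numbers beside the distances a definition is needed: by bond order is meant the Wiberg bond order in the IAO basis, by charge the IAO charge, at B3LYP-D3(BJ)/def2-SVP on the data set's geometries. The calculation finds C2-N3 with a bond order of 0.45 at the saddle point of step 1 and C2-C9 with a bond order of 0.41. The other two sides of that ring come out as C7-C9 with a bond order of 1.44 and C7-N3 with a bond order of 1.40.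

Which of several like atoms carries a label into the next step is our convention, no finding; otherwise an atom keeps its label throughout.

In step 2 C5-N3 forms. The reactant of this step is the hydrazone `C=C(C)/C(C)=N/N`, with labels `C/[C:7](=[N:3]\N)[C:9](=[CH2:5])[CH3:2]`. Read along its backbone, N3 is doubly bonded to C7, C7 is singly bonded to C9, and C9 is doubly bonded to the methylene carbon C5. N3 and C5 are the two outer atoms of that row of four, and nothing joins them in this drawing. In the product they are bonded, and a ring has closed. Between the two drawings C9-C5 drops to a single bond, C7-C9 rises to a double bond and C7-N3 drops to a single bond. The methyl carbon C2 is bonded to C9 on both sides of this step and takes no part in it.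

At the saddle point the reacting atoms N3, C7, C9 and C5 form a ring of four atoms. How close are the two outer atoms there, and what do the three bonds of the backbone look like? The computed geometry shows C5-N3 measuring 2.01 Å at the saddle point of step 2, and the bonding analysis gives C5-N3 with a bond order of 0.58. Around the ring stand C9-C5 with a bond order of 1.27, C7-C9 with a bond order of 1.50 and C7-N3 with a bond order of 1.29.

The product is `CC1=C(C)N(N)C1`, with labels `C[C:7]1=[C:9]([CH3:2])[CH2:5][N:3]1N`. It holds a four-membered ring with one nitrogen and one double bond in it. The ring atoms are N3, C7, C9 and C5. N3 carries the amino group outside the ring, C7 and C9 share the double bond and carry a methyl group each, and C5 is the ring's methylene. This structure too is an isomer of the one before it.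

From the first structure to the last, by the labels: C2-C9 and C5-N3 are there at the end and were not at the start; C2-N3 was there at the start and is not at the end.

What does a chemist want to know next? How high does each saddle point stand, and does the ring compound lie above or below the allene?

All energies here are electronic energies, without zero-point or thermal corrections, at B3LYP-D3/TZVP in the gas phase; a barrier counts from the molecule before its step, optimised on its own. The RGD1 data set reports no path followed from any of these saddle points at a DFT level: it tied each to its reaction by a trained classifier; the energies, at B3LYP-D3/TZVP, are the set's; the bond orders and charges, at B3LYP-D3(BJ)/def2-SVP on its geometries, are ours. The data set lists step 1 in the opposite direction: there the side told here as the reactant is listed as the product, and the barrier told here is counted from the data set's own energies of the saddle point and of that side. The numbers do not say that a molecule would take this road: the data set holds each step as an entry of its own, and the joining is ours: one entry's product is the next entry's reactant, and its energies in the two entries agree within 0.05 kcal/mol. Step by step, in kcal/mol from the starting molecule, a minus sign for below: barrier 63.9, saddle point 63.9, product -31.4; barrier 43.7, saddle point 12.3, product -5.7.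

On how such a height is made: the product of step 1 lies 31.4 kcal/mol below the starting molecule; step 2's barrier is 43.7 kcal/mol; so its saddle point lies 12.3 kcal/mol above the starting molecule. On this road the highest point of this chain is the saddle point of step 1, 63.9 kcal/mol above the starting molecule. Beside that, the largest rise from a point of this chain to a later saddle point is 63.9 kcal/mol, from the starting molecule to the saddle point of step 1. Seen as a whole, this chain ends 5.7 kcal/mol below the starting molecule. As for the two steps set against each other, step 1 has the largest barrier, 63.9 kcal/mol, which is also the largest rise to any later saddle point: judged by electronic energy, it is the slowest step of this chain.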